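The forecaster could see the drawn structures, the bonds that change, the level, the medium and what was asked. It saw no number of any calculation: no energy, no length, no bond order. Everything it had stands in one line of structures.

That line runs from left to right: `[F:7][C:2][F:4].CC(C)CC(C)(C)[C:6]#[CH:9]>>CC(C)CC(C)(C)[C:6]1=[CH:9][C@:2]1([F:7])[F:4]`.

As drawn, from left to right, this step is an addition of a singlet carbene to an alkyne (a cyclopropene forms).

Partner A is `[F:7][C:2][F:4]`, which bears C2, F4 and F7, and partner B is `[CH:9]#[C:6]C(C)(C)CC(C)C`, which bears C6 and C9.

What can be read off the drawing? C2 bears the two fluorines. C6 and C9 are joined by a triple bond at the end of a chain. C9 carries a hydrogen, and C6 carries a quaternary carbon with two methyl groups and a branched chain. Two bonds form, C2-C9 and C2-C6. In the drawn product C6 and C9 are joined by a double bond, and both are bonded to C2. Both fluorines stay on C2. The product thus holds a ring of three carbons.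

What should the step look like from the drawing alone? The forecaster pictured the carbene as an electrophile that would draw electron density from the pi system of the triple bond. It reasoned that the two fluorines would stabilise the free carbene by lone-pair donation, so the step should face a real barrier. The forecaster judged an alkyne a poorer partner than an alkene for such an addition.

Which end of the triple bond should C2 reach for? The forecaster thought the terminal carbon C9 the easier end to approach. It reasoned that positive character developing on C6 would be stabilised by the neighbouring quaternary carbon. The approach of C2 should therefore lean toward C9. The forecaster concluded that C2-C9 would be clearly shorter than C2-C6 at the transition state, and it guessed a length for each.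

Where on the path should that point lie? Both bonds should still be long there, while the alkyne should already be bent and polarized. The forecaster concluded that the transition state would be central. The forecaster guessed one figure for the barrier above the weakly bound complex of the two partners.

What stands between the two ends of the step? The path has a single stage, and its saddle point has a single imaginary frequency of 372i cm-1.

How high is that saddle point? The level is B3LYP-D3(BJ)/def2-SVP in the gas phase, the energies are given in electronic energy and a barrier is counted from the complex of the two partners, unless something else is named. Energies recomputed on the same structures yield a barrier that comes to 12.3 kcal/mol above the complex of the two partners, in electronic energy at M06-2X/def2-TZVP//B3LYP-D3(BJ)/def2-SVP in the gas phase. Another pass over those structures yields a barrier that comes to 10.9 kcal/mol above the complex of the two partners, in electronic energy at M06-2X/6-31G(d)//B3LYP-D3(BJ)/def2-SVP in the gas phase. A further pass yields a barrier that comes to 11.5 kcal/mol above the complex of the two partners, in electronic energy at M06-2X/6-311+G(d,p)//B3LYP-D3(BJ)/def2-SVP in the gas phase. The treatment that produced the structures arrives at a barrier that comes to 8.6 kcal/mol above the complex of the two partners, in electronic energy at B3LYP-D3(BJ)/def2-SVP in the gas phase. The blind forecast of 13.0 kcal/mol for the barrier in electronic energy above the complex of the two partners at B3LYP-D3(BJ)/def2-SVP in the gas phase proved 4.4 kcal/mol too high.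

And the energy of the whole step? The calculation has a -54.0 kcal/mol reaction energy between the minima at the two ends of the path, in electronic energy at B3LYP-D3(BJ)/def2-SVP in the gas phase.

What does reaching the transition-state shapes cost each partner? The electronic distortion energy of partner B at B3LYP-D3(BJ)/def2-SVP in the gas phase, 6.8 kcal/mol, is larger than that of partner A, 0.7 kcal/mol. Against that stands an electronic interaction energy of -4.0 kcal/mol between the two distorted partners at the transition state at B3LYP-D3(BJ)/def2-SVP in the gas phase.

Which pair of frontier orbitals faces the narrower gap? The gap from the HOMO of partner B to the LUMO of partner A at B3LYP-D3(BJ)/def2-SVP, 4.9 eV, is smaller than the gap from the HOMO of partner A to the LUMO of partner B at B3LYP-D3(BJ)/def2-SVP, 9.5 eV.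

Where do the two forming bonds stand at the saddle point? The optimised structure has C2-C9 at 2.50 Å at the transition state. The forecast of 2.15 Å for C2-C9 proved 0.35 Å too short. The other forming bond appears as C2-C6 at 1.97 Å. The forecast of 2.50 Å for C2-C6 proved 0.53 Å too long. The product closes the path with C2-C9 at 1.45 Å at the product end of the path and C2-C6 at 1.45 Å.

How far have the bonds come by then? Charges are IAO charges and bond orders are Wiberg bond orders in the IAO basis. The saddle point carries a C2-C9 bond order of 0.35 at the transition state and a C2-C6 bond order of 0.40, beside a C9-C6 bond order of 2.47. C2-C9 stands at 32% of its change in bond order, and C2-C6 stands at 39% of its change in bond order. On average the two forming bonds stand at 36% of their change in bond order. The blind forecast that the transition state would be central does not hold: the transition state is early.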